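The ethyl member of this pair runs as `CC[C:6](=[C:2]=[O:5])[C:8](C)=[O:10].CO[C:1]#[CH:7]>>CC[c:6]1[c:2](=[O:5])[c:1](OC)[cH:7][o:10][c:8]1C`. In `CC[C:6](=[C:2]=[O:5])[C:8](C)=[O:10]`, C6 carries the ethyl group and stands between the ketene carbon C2 and the acetyl carbon C8, whose oxygen is O10. The alkyne `[CH:7]#[C:1]OC` has its methoxy group on C1 and a hydrogen on C7. The bonds O10-C7 and C2-C1 form. The product `CC[c:6]1[c:8](C)[o:10][cH:7][c:1](OC)[c:2]1=[O:5]` has a six-membered ring. The other member starts from `C[C:8](=[O:10])[C:6](=[C:2]=[O:5])c1cccnc1`, with a 3-pyridyl ring in place of the ethyl group and all else the same. The varied group sits next to a reacting atom: C6 is bonded to C2 and forms no new bond itself.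

The forecaster reasoned that the methoxy group would send electron density from the alkyne into the ketene partner, and that a poorer ketene partner would have a lower barrier. It expected the 3-pyridyl ring to pull density out of the ketene system and to make C2 and O10 better electrophilic termini, though it was probably mistaken about O10, since that oxygen is the nucleophilic end of an acylketene. Ethyl was thought to be a weak donor that would offer no conjugation. Conjugation of the ring with the starting ketene should act against this, and the forecaster judged that effect to be the weaker one. The forecaster concluded that the 3-pyridyl member would have the lower barrier, and it guessed a size for the gap between the two members.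

Barriers are counted from the separated molecules; unless something else is named they are given in electronic energy, in the gas phase, at ωB97M-V/def2-TZVP//B3LYP-D3(BJ)/def2-SVP. Direction first: the blind forecast that the 3-pyridyl member would have the lower barrier holds: the barrier in electronic energy above the separated molecules at ωB97M-V/def2-TZVP//B3LYP-D3(BJ)/def2-SVP in the gas phase for the 3-pyridyl member, 25.5 kcal/mol, is lower than that for the ethyl member, 27.5 kcal/mol. The barrier in electronic energy above the separated molecules at ωB97M-V/def2-TZVP//B3LYP-D3(BJ)/def2-SVP in the gas phase of the ethyl member lies 2.0 kcal/mol above that of the 3-pyridyl member. For the size of that gap, the blind forecast of 2.0 kcal/mol for the gap by which the 3-pyridyl member would lie below the other, both barriers taken in electronic energy above the separated molecules at ωB97M-V/def2-TZVP//B3LYP-D3(BJ)/def2-SVP in the gas phase, came out exactly right, which counts as a hit.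

Now the transition states. The bond to ask about now is C2-C1, at the carbon beside the varied group. C2-C1 at the transition state of the ethyl member, 2.07 Å, is longer than that bond at the transition state of the 3-pyridyl member, 2.01 Å. The other forming bond is O10-C7. The optimised structures have O10-C7 at 2.18 Å and C2-C1 at 2.07 Å at the transition state of the ethyl member, and O10-C7 at 2.20 Å and C2-C1 at 2.01 Å at the transition state of the 3-pyridyl member. The bond orders are of Wiberg's kind, in the IAO basis, at B3LYP-D3(BJ)/def2-SVP. The two members are about the same in the O10-C7 distance and the mean share of their change in bond order that the two forming bonds have made, all at the transition state. At the transition state of the 3-pyridyl member, C2-C1 is further along than O10-C7. The 3-pyridyl member shows a synchronicity of 0.70 at the transition state of the 3-pyridyl member, and the ethyl member shows a synchronicity of 0.75 at the transition state of the ethyl member. The transition state is early in both members. At the end of the step, the reaction energy in electronic energy between the separate, relaxed molecules of the two sides at ωB97M-V/def2-TZVP//B3LYP-D3(BJ)/def2-SVP in the gas phase for the 3-pyridyl member, -62.6 kcal/mol, and that for the ethyl member, -61.7 kcal/mol, are about the same. Beside these stands a second pair of barriers: the barrier in electronic energy above the separated molecules at B3LYP-D3(BJ)/def2-SVP in the gas phase for the 3-pyridyl member, 19.1 kcal/mol, is lower than that for the ethyl member, 20.6 kcal/mol.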